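`C[NH:7]O.C=[CH:3][C:8](N)=O`

Four atoms make up the ring at the saddle point of this step: N7, H7, C3 and C8. The partners are `C[NH:7]O`, whose N7 bears a methyl group, a hydroxyl group and H7, and `C=[CH:3][C:8](N)=O`, whose carbonyl carbon C8 bears an amino group and is joined to the vinyl carbon C3. Two bonds form, H7-C3 and N7-C8, and two break, N7-H7 and C8-C3. H7 passes from N7 to C3, and C8 passes from C3 to N7, in the same step. The products are `C[N:7](O)[C:8](N)=O`, in which N7 is bonded to C8, and `C=[CH2:3]`, in which C3 carries the former H7.

The saddle point and the minima on both sides were optimised at B3LYP-D3(BJ)/def2-SVP in the gas phase. The two other levels, B3LYP/def2-SVP and ωB97M-V/def2-TZVP, enter as single points on those structures. How high does this saddle point stand at each level? And how far does the energy between the two sides differ from level to level? Throughout, energies are given in electronic energy at B3LYP-D3(BJ)/def2-SVP in the gas phase, unless something else is named, and a barrier is counted from the separated molecules.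

For the level with the same basis set, the calculation finds that in electronic energy in the gas phase, the change from B3LYP-D3(BJ)/def2-SVP to B3LYP/def2-SVP//B3LYP-D3(BJ)/def2-SVP raises the barrier, counted from the separated molecules, by 6.2 kcal/mol. For the level with another functional and another basis set, the single-point energies show that in electronic energy in the gas phase, the change from B3LYP-D3(BJ)/def2-SVP to ωB97M-V/def2-TZVP//B3LYP-D3(BJ)/def2-SVP raises the barrier, counted from the separated molecules, by 7.5 kcal/mol. Now the barriers themselves, in the same order of levels. As computed, keeping the structures of the saddle point and of the minima on both sides as B3LYP-D3(BJ)/def2-SVP gave them, the barrier in electronic energy above the separated molecules in the gas phase is 60.0 kcal/mol at B3LYP-D3(BJ)/def2-SVP, 66.2 kcal/mol at B3LYP/def2-SVP and 67.5 kcal/mol at ωB97M-V/def2-TZVP.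

The remaining question concerns the two sides of the step, the reactants on one and the products on the other. The calculation gives a reaction energy in electronic energy between the separate, relaxed molecules of the two sides at B3LYP-D3(BJ)/def2-SVP in the gas phase that comes to -7.9 kcal/mol. Beside it stands a reaction energy in electronic energy between the separate, relaxed molecules of the two sides at B3LYP/def2-SVP//B3LYP-D3(BJ)/def2-SVP in the gas phase that comes to -7.4 kcal/mol. Completing the set of levels, the calculation arrives at a reaction energy in electronic energy between the separate, relaxed molecules of the two sides at ωB97M-V/def2-TZVP//B3LYP-D3(BJ)/def2-SVP in the gas phase that comes to -5.8 kcal/mol.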